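I need two new bonds in `CC(=O)[N-:2]/[N+:9](C)=[N:3]/C.CO[C:4](C)=[CH2:8]>>CO[C@:4]1(C)[N:2](C(C)=O)[N:9](C)[N:3](C)[CH2:8]1`: N3-C8 and N2-C4. I see no bond that breaks as drawn. N3-N9 drops to a single bond, and C8-C4 drops to a single bond.

I take the partners one at a time. The azimine is `CC(=O)[N-:2]/[N+:9](C)=[N:3]/C`. N9 stands in the middle of the three nitrogens, carries a methyl group and bears the positive charge. N2 carries the acetyl group and bears the negative charge. N3 carries a methyl group and is double-bonded to N9. The alkene is `CO[C:4](C)=[CH2:8]`. C4 carries a methoxy group and a methyl group. C8 is the methylene end.

So N3 must reach the methylene end, and N2 must reach the carbon with the methoxy group. I check that against the product, `CO[C@:4]1(C)[N:2](C(C)=O)[N:9](C)[N:3](C)[CH2:8]1`. C4 now has N2 and C8 as ring neighbours and keeps its methoxy and methyl groups. N2 keeps the acetyl group and is joined to N9 and C4. N9 keeps its methyl group and is joined to N2 and N3. N3 keeps its methyl group and is joined to N9 and C8. The product is drawn with no formal charges. It holds a ring of five atoms: three nitrogens and two carbons.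

The step drawn here, read from left to right, is a 1,3-dipolar cycloaddition of an azimine to an alkene.

The transition state in the calculation is exo, with methyl as the reference group on the alkene. The path has a single stage.

Now I fix my terms. Unless something else is named, an energy here is an electronic energy at B3LYP-D3(BJ)/def2-SVP in the gas phase, and a barrier is counted from the complex of the two partners. By bond order is meant the Wiberg bond order in the IAO basis, by charge the IAO charge.

How high is the barrier? The calculation gives a 20.2 kcal/mol barrier in electronic energy above the complex of the two partners at B3LYP-D3(BJ)/def2-SVP in the gas phase. The second level puts it at a 24.4 kcal/mol barrier in electronic energy above the complex of the two partners at ωB97M-V/def2-TZVP//B3LYP-D3(BJ)/def2-SVP in the gas phase.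

Where does the transition state lie? The transition state lies at 45% of the stretch of the path in which the bonds change.

How far have the bonds come there? Judged by how far the bond changes have come, the transition state is early.

I look at N3-C8 and N2-C4 at that point. At 45% of the stretch of the path in which the bonds change the electronic energy at B3LYP-D3(BJ)/def2-SVP in the gas phase is 20.2 kcal/mol above the complex of the two partners, with N3-C8 at 2.00 Å (bond order 0.48), N2-C4 at 2.26 Å (0.28).

Then I look at N3-C8 and N2-C4 once more. At 97% of that stretch the energy is -13.5 kcal/mol, with N3-C8 at 1.46 Å (bond order 1.00), N2-C4 at 1.67 Å (0.81).

In the calculation, the point at 97% of that stretch is not the path's end: its energy stands 10.2 kcal/mol above the minimum at the product end of the path. The step has a reaction energy of -23.7 kcal/mol in electronic energy between the minima at the two ends of the path at B3LYP-D3(BJ)/def2-SVP in the gas phase.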